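The bonds to make and break can be read from the drawing: `O=c1o[cH:6][cH:4][cH:5][cH:2]1.CCC[CH:7]=[CH2:3]>>CCC[C@H:7]1[C@@H:2]2C(=O)O[C@@H:6]([CH:4]=[CH:5]2)[CH2:3]1`. Two new carbon-carbon bonds have to be made: C2-C7 forms and C6-C3 forms. No bond is lost outright. C7-C3 drops to a single bond, and in the ring of the pyrone C2-C5 and C4-C6 each drop to a single bond, while C5-C4 rises to a double bond. C2 stands next to the carbonyl carbon and C6 next to the ring oxygen; C7 carries the propyl chain and C3 is the methylene end of the alkene. As drawn, from left to right, this step is a Diels-Alder reaction of a 2-pyrone with an alkene.

A chemist planning this reaction wants the height of its barrier, and a paper quotes that height at some level. The saddle point and the minima on both sides were optimised at B3LYP-D3(BJ)/def2-SVP; every other level here is a single point on those geometries. The level here is B3LYP-D3(BJ)/def2-SVP in the gas phase and the kind of energy electronic energy, save where another is named; a barrier is measured from the separated molecules. How far does the barrier shift when those geometries go to another level? Which way does each shift go, and how high is the barrier at each level?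

Start with the level whose name differs from the geometry's own in the basis set alone. From B3LYP-D3(BJ)/def2-SVP to B3LYP-D3(BJ)/6-31G(d)//B3LYP-D3(BJ)/def2-SVP the barrier, counted from the separated molecules, moves by 0.6 kcal/mol, which counts as about the same; both barriers are in electronic energy in the gas phase. Next comes the level that keeps this basis set and carries another functional's name. From B3LYP-D3(BJ)/def2-SVP to M06-2X/6-31G(d)//B3LYP-D3(BJ)/def2-SVP the barrier, counted from the separated molecules, moves by 0.2 kcal/mol, which counts as about the same; both barriers are in electronic energy in the gas phase. The last level has a new name on both sides of the slash. From B3LYP-D3(BJ)/def2-SVP to ωB97X-D/6-311+G(d,p)//B3LYP-D3(BJ)/def2-SVP the barrier, counted from the separated molecules, rises by 4.3 kcal/mol; both barriers are in electronic energy in the gas phase.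

Now the barriers themselves, in the same order of levels, with the geometry's own level at the head. The barrier in electronic energy above the separated molecules in the gas phase, always with the saddle point and the minima on both sides as optimised at B3LYP-D3(BJ)/def2-SVP, comes to 16.3 kcal/mol at B3LYP-D3(BJ)/def2-SVP, 15.7 kcal/mol at B3LYP-D3(BJ)/6-31G(d), 16.5 kcal/mol at M06-2X/6-31G(d) and 20.6 kcal/mol at ωB97X-D/6-311+G(d,p).

The other end of the step is the product, set against the pyrone and the alkene as separate molecules. How much energy does the step as drawn give back at each level? The calculation has a -26.5 kcal/mol reaction energy between the separate, relaxed molecules of the two sides, in electronic energy at B3LYP-D3(BJ)/def2-SVP in the gas phase. Next in the same order stands a -26.8 kcal/mol reaction energy between the separate, relaxed molecules of the two sides, in electronic energy at B3LYP-D3(BJ)/6-31G(d)//B3LYP-D3(BJ)/def2-SVP in the gas phase. Then comes a -33.5 kcal/mol reaction energy between the separate, relaxed molecules of the two sides, in electronic energy at M06-2X/6-31G(d)//B3LYP-D3(BJ)/def2-SVP in the gas phase. The last entry is a -30.9 kcal/mol reaction energy between the separate, relaxed molecules of the two sides, in electronic energy at ωB97X-D/6-311+G(d,p)//B3LYP-D3(BJ)/def2-SVP in the gas phase.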